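Bonds to make and bonds to break, named by atom label, come straight off the drawing: `CS[C:2]1=[CH:8][C@:9]2(Cl)[C:10](=O)[O:11][C@H:5]1[CH:1]=[CH:7]2>>O=[C:10]=[O:11].CS[c:2]1[cH:5][cH:1][cH:7][c:9](Cl)[cH:8]1`.

The step drawn here, read from left to right, is a retro-Diels-Alder loss of carbon dioxide from the bicyclic adduct of a 2-pyrone and an alkyne.

C9-C10 and C5-O11 break, and the right side has no bond between two atoms that were apart on the left. The left side is one molecule, a cage with two bridgehead carbons, C9 and C5, joined by three bridges of two atoms each: C8 and C2, C7 and C1, and the ester link of C10 and O11. Chlorine sits on C9, the bridgehead that gives up C10. A hydrogen sits on C5, the bridgehead that gives up O11. The methylthio group stands on C2, the bridge atom next to C5. The right side is two molecules. One is carbon dioxide, made of C10, O11 and the carbonyl oxygen of the ester link, and O11-C10 rises to a double bond. The other is a benzene ring of C2, C5, C1, C7, C9 and C8, with C8 lying between the carbon that bears the methylthio group and the carbon that bears chlorine. In that ring C9-C7, C9-C8, C1-C5 and C5-C2, drawn single on the left, gain double-bond character. C7-C1 and C8-C2, drawn double on the left, are bonds of the same benzene ring on the right.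

Both reaction energies are differences between the separate, relaxed molecules of the two sides, product side less reactant side; the class is one in which one molecule becomes two; the geometries, the harmonic frequencies and the energies all come from one level, B3LYP-D3(BJ)/def2-SVP in the gas phase; each species counts as an ideal gas at 1 atm, 298.15 K. The correction of this step is -13.4 kcal/mol: its reaction energy is -50.0 kcal/mol in electronic energy and -63.4 kcal/mol in free energy. One molecule ends as two, so vibration has turned into free motion: the entropy term alone comes to -12.7 kcal/mol; the remaining -0.7 kcal/mol of the correction comes from zero-point energy and thermal enthalpy. Whatever the class, over 8,144 computed steps in which one molecule becomes two, the largest with 24 non-hydrogen atoms, the corrections have their median at -15.1 kcal/mol; -17.1 kcal/mol to -13.3 kcal/mol holds four in five; so a step of no known class is estimated by its electronic reaction energy less 15.1 kcal/mol, with 2.0 kcal/mol as the margin. The margin is too narrow for some kinds of splitting, though, which take off about 18 kcal/mol. In this one class 367 steps are counted: median correction -13.5 kcal/mol, four fifths of them between -14.4 kcal/mol and -12.9 kcal/mol; this step's own correction lies inside that range. With the class known, take 13.5 kcal/mol off a further step's electronic reaction energy to get the one in free energy, with a margin of 0.9 kcal/mol (how far that range reaches from its median); the two margins come from how far the corrections scatter; the error of the level itself is in neither. The coarser rule, worked on this step, gives -65.1 kcal/mol where the calculation has -63.4 kcal/mol: 1.7 kcal/mol apart, inside the coarser rule's margin of 2.0 kcal/mol. By the class's rule the estimate is -50.0 kcal/mol less 13.5 kcal/mol, or -63.5 kcal/mol: a gap of 0.1 kcal/mol to the computed -63.4 kcal/mol, inside that rule's margin of 0.9 kcal/mol; the nearer estimate is the class's.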